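I start at the reactant end, with nothing yet changed. I have two molecules. One is `Br[C:4]#[N+:2][O-:8]`, a chain of four atoms in which the bromine sits on C4, C4 is triply bonded to N2, and N2 carries the oxide O8. The formal charges are plus on N2 and minus on O8. The other is `CC(C)OC(=O)[CH:3]=[CH2:7]`, an alkene in which C3 bears the isopropyl ester group and C7 is the free methylene end.

Now the product, `CC(C)OC(=O)[C@@H:3]1[O:8][N:2]=[C:4](Br)[CH2:7]1`. It holds a ring of five atoms as drawn: C3, O8, N2, C4, C7. I read off what has to happen. C4-C7 forms. O8-C3 forms. C4-N2 drops to a double bond. C7-C3 drops to a single bond. The bromine stays on C4 and the ester group stays on C3. At the saddle point the reacting atoms form a ring of five, and the ester carbonyl group is s-cis to the reacting C7-C3 double bond.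

My questions are these. How far apart do the ends stand at the start of the stretch in which the bonds change? Where on that stretch does the transition state lie? How high is it? Does the path have one stage or two? And how do the two new bonds look near the product end?

I fix my conventions before any number. For bonding, by bond order is meant the Wiberg bond order in the IAO basis. For energies, the level is B3LYP-D3(BJ)/def2-SVP in the gas phase and the energies are given in electronic energy, unless something else is named; a barrier is counted from the complex of the two partners.

I look at the two gaps that must close, carbon to carbon and oxygen to carbon. 1% into the stretch of the path in which the bonds change, the electronic energy at B3LYP-D3(BJ)/def2-SVP in the gas phase stands at 5.9 kcal/mol above the complex of the two partners; C4-C7 is 2.60 Å long (bond order 0.06), O8-C3 is 2.69 Å long (0.04).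

Next I want the top of the path. Where is it? In the calculation, the transition state lies at 28% of the stretch of the path in which the bonds change. On the position of that point, judged by how far the bond changes have come, the transition state is early.

How high is it? The path's own level gives a 9.8 kcal/mol barrier in electronic energy above the complex of the two partners at B3LYP-D3(BJ)/def2-SVP in the gas phase. A single-point energy on the same geometry gives a 12.7 kcal/mol barrier in electronic energy above the complex of the two partners at ωB97M-V/def2-TZVP//B3LYP-D3(BJ)/def2-SVP in the gas phase.

Then the shape of the path. Is there any pause between the two closures? The computed bond orders say that along the path the bonds change in one stage.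

I mark each new bond by its own midpoint. For the carbon-carbon bond, C4-C7 is half changed at 43% of the stretch of the path in which the bonds change. For the oxygen-carbon bond, O8-C3 is half changed at 58% of that stretch.

The product end remains. I look again at the same two contacts, now as sides of the ring, and at the energy there. 97% into the stretch of the path in which the bonds change, the electronic energy at B3LYP-D3(BJ)/def2-SVP in the gas phase stands at 33.6 kcal/mol below the complex of the two partners; C4-C7 is 1.54 Å long (bond order 0.98), O8-C3 is 1.65 Å long (0.81).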